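Which bonds have to be made and which broken between the labelled atoms of `O=C(C(F)(F)F)[C:8]#[N+:2][S-:5].CC[C:7]#[C:6]C(=O)OC>>CC[c:7]1[s:5][n:2][c:8](C(=O)C(F)(F)F)[c:6]1C(=O)OC`?

The step drawn here, read from left to right, is a 1,3-dipolar cycloaddition of a nitrile sulfide to an alkyne.

Two bonds have to be made: C8-C6 and S5-C7. None is broken outright: each pair of atoms bonded in the reactants stays bonded in the product. The two triple bonds as drawn, C8-N2 and C6-C7, each give up bond order and end as bonds of a new ring.

The nitrile sulfide `O=C([C:8]#[N+:2][S-:5])C(F)(F)F` is a chain of three atoms. C8 is triply bonded to N2, which carries a formal positive charge and is singly bonded to S5, which carries a formal negative charge. Beyond N2, C8 bears one substituent, a trifluoroacetyl group, whose carbonyl carbon is attached directly to C8 and carries the trifluoromethyl group. S5 is the terminal atom and bears nothing further.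

The alkyne `CC[C:7]#[C:6]C(=O)OC` has C6 triply bonded to C7. C6 bears a methyl ester group, attached through its carbonyl carbon, and C7 bears an ethyl group. Both ends of the triple bond are substituted, and neither carries a hydrogen.

As drawn, the carbon terminus C8 joins the ester-bearing C6, and the sulfur terminus S5 joins the ethyl-bearing C7.

The product `CC[c:7]1[s:5][n:2][c:8](C(=O)C(F)(F)F)[c:6]1C(=O)OC` holds one new five-membered ring, an isothiazole. Its sulfur atom S5 is now bonded to both N2 and C7, and the formal charges on N2 and S5 are gone.

Both barriers count from the separated molecules, at B3LYP-D3(BJ)/def2-SVP, with geometries and harmonic frequencies of that level, as ideal gases at 298.15 K and 1 atm each; in this class two molecules meet at the saddle point. Added here are the changes in zero-point energy and thermal enthalpy and the entropy term, which is minus the temperature times the change in entropy. The barrier goes from 2.3 kcal/mol in electronic energy to 16.6 kcal/mol in free energy: by +14.3 kcal/mol. By itself the entropy term is +14.0 kcal/mol: two molecules that moved freely are one unit at the saddle point, and that motion is now vibration. 337 reactions of the class are counted: their median correction is +12.0 kcal/mol, and four of five run from +10.6 kcal/mol to +13.8 kcal/mol; here it lies over that range. For a further reaction of the class: its electronic barrier plus 12.0 kcal/mol, margin 1.8 kcal/mol: enough in at least four of five counted reactions. For this reaction the sum is 14.3 kcal/mol, the computed barrier 16.6 kcal/mol: a gap of 2.3 kcal/mol, outside the margin.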